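`CC(=O)[C:2]#[N+:9][O-:6].c1csc([CH:5]=[CH2:4])n1`

Question: which bonds change, and between which labelled atoms, when these two molecules combine? An acetyl group sits on C2 and a thiazole ring on C5 in the reaction as drawn, `CC(=O)[C:2]#[N+:9][O-:6].c1csc([CH:5]=[CH2:4])n1>>CC(=O)[C:2]1=[N:9][O:6][C@H:5](c2nccs2)[CH2:4]1`. As drawn, from left to right, this step is a 1,3-dipolar cycloaddition of a nitrile oxide to an alkene.

The nitrile oxide holds the chain C2, N9, O6: C2-N9 is drawn triple, N9 carries a formal positive charge and O6 a formal negative one. The carbonyl carbon of the acetyl group is bonded directly to C2, which bears no hydrogen. The alkene is a vinyl group on the thiazole carbon that stands between sulfur and nitrogen: C5 carries that ring and one hydrogen, and C4 is the methylene end. Two bonds form: C2-C4 at the methylene end and O6-C5 at the carbon bearing the thiazole ring. C4-C5 drops to a single bond. C2-N9 is drawn double in the product, which carries no formal charges. The product holds a five-membered ring through C2, N9, O6, C5 and C4, and C5 is a stereocentre, drawn as one enantiomer.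

Each barrier stands above the separated molecules; one level serves throughout, B3LYP-D3(BJ)/def2-SVP, and the energies are electronic; every structure stays as optimised in the gas phase; a solvent model changes the energy alone. For this step the calculation gives a barrier of 2.4 kcal/mol in the gas phase and of 3.1 kcal/mol in a conductor-like polarizable continuum model of toluene, a shift of +0.7 kcal/mol with the change of medium. In the class as counted, 1,540 steps, this change of medium moves the barrier by +0.9 kcal/mol in the median; +0.5 kcal/mol to +1.5 kcal/mol covers eight of ten steps; this step, itself counted, lies within that span. For a further step that belongs to this class, the barrier in the conductor-like model of toluene is estimated as the one in the gas phase plus 0.9 kcal/mol; the margin that goes with the estimate is 0.6 kcal/mol, the span's greatest distance from the median; what the margin covers is the shift's spread among the counted steps, not a model's error; more than half of the median shift is margin here (0.6 kcal/mol of 0.9 kcal/mol): the direction carries to a further step, the size much less so. For the step at hand, 2.4 kcal/mol plus 0.9 kcal/mol gives 3.3 kcal/mol; the calculation in the conductor-like model of toluene gives 3.1 kcal/mol, a distance of 0.2 kcal/mol, inside the margin; the barrier in the gas phase, left as it is, lies 0.7 kcal/mol from the value computed in the conductor-like model of toluene.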